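`C1CC1[C:3](/[CH:9]=[CH:7]\[CH:5]=[CH2:6])=[CH2:8]`

One new bond has to be made here, C6-C8, and it joins the two methylene ends of an open carbon chain. Nothing is cut outright; the other changes are shifts among bonds that already exist: C5-C7 rises to a double bond, C9-C3 rises to a double bond, C6-C5 drops to a single bond, C7-C9 drops to a single bond and C3-C8 drops to a single bond. The whole change, with labels on the atoms that take part, is `C1CC1[C:3](/[CH:9]=[CH:7]\[CH:5]=[CH2:6])=[CH2:8]>>C1CC1[C:3]1=[CH:9][CH:7]=[CH:5][CH2:6][CH2:8]1`.

The starting material is `C=C/C=C\C(=C)C1CC1`, or with its labels `C1CC1[C:3](/[CH:9]=[CH:7]\[CH:5]=[CH2:6])=[CH2:8]`. Read along the backbone, it is a chain of six carbons in the order C8, C3, C9, C7, C5, C6, with three double bonds alternating with two single bonds. C8 and C6 are the chain ends, and each carries two hydrogens. C9, C7 and C5 each carry one hydrogen. C3 carries none: it holds the one substituent in the molecule, a cyclopropyl group, joined through one of its ring carbons. That puts the cyclopropyl group on the second carbon of the chain, right next to C8, one of the two atoms of the new bond. The other end, C6, has C5 as its neighbour, and C5 bears hydrogen alone.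

The product is a cyclohexadiene with a six-membered carbon ring and a cyclopropyl group on it, `C1=CCCC(C2CC2)=C1`, labelled `C1CC1[C:3]1=[CH:9][CH:7]=[CH:5][CH2:6][CH2:8]1`. All six atoms of the chain are members of that ring. C6 and C8 stand side by side in it as its two methylene groups, and C3, C9, C7 and C5 carry its two double bonds. The cyclopropyl group stays on C3, which now sits in the ring between C8 and C9. The three carbons of the cyclopropane ring stay as drawn in both structures.

39 reactions that we have computed ourselves make up a card of this reaction's class: each, as drawn, a 6 pi electrocyclic ring closure, each with a path that joins its two ends; all of them start from a 2-substituted hexatriene. A barrier counts from the minimum at the reactant end of the path; all energies are electronic, at ωB97M-V/def2-TZVP//B3LYP-D3(BJ)/def2-SVP in the gas phase. The card's barriers have a median of 22.8 kcal/mol; eight of ten lie between 21.2 kcal/mol and 24.1 kcal/mol. With each member left out in turn, the median of the others misses its barrier by 1.0 kcal/mol on the mean and comes within two kcal/mol for 90% of them. The card's estimate for this reaction, made without it, comes to 22.8 kcal/mol. The calculation gives a barrier of 24.8 kcal/mol. That lies over the upper end of the span of the card's middle eight tenths. The estimate missed by 2.0 kcal/mol, too low; that is larger than the card's mean error of 1.0 kcal/mol. At the saddle point, C6-C8: between 2.27 Å and 2.29 Å in eight of ten of the card's reactions, 2.28 Å by the card's estimate, 2.26 Å in the calculation. The saddle point is central, judged by how far the bond changes have come.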